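Bonds to make and break, going by the labels in `F/[CH:1]=[C:7](\c1ccccc1)[CH+:2][CH:5]=[CH2:4]>>F[C@@H:1]1[CH2:4][CH+:5][CH:2]=[C:7]1c1ccccc1`: C4-C1 has to be made, and no bond is lost outright.

The step drawn here, read from left to right, is a 4 pi electrocyclic ring closure of a pentadienyl cation.

Reactant first, for later me. It is an open chain of five carbons, running C1, C7, C2, C5, C4, with the formal positive charge drawn on the middle carbon, C2. Each side of that carbon has a double bond: one joins C1 and C7, the other joins C5 and C4. The two chain ends are C1 and C4, and these are the atoms that have to meet. C4 is a plain methylene end with two hydrogens. C1 carries one fluorine and one hydrogen. C7 carries a phenyl ring, while C2 and C5 carry one hydrogen each. The double bond at C1 is drawn with the fluorine cis to the phenyl ring and trans to C2. The fluorine is the one heteroatom in the molecule. None of the phenyl ring's own bonds stands among those that change.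

C4-C1 forms between the chain ends. C4-C5 drops to a single bond, and C7-C1 drops to a single bond.

The product, `F[C@@H:1]1[CH2:4][CH+:5][CH:2]=[C:7]1c1ccccc1`, is a five-membered carbocycle closed by the new C4-C1 bond. C1 is now a stereocentre bearing fluorine and hydrogen, drawn as one enantiomer. C4 is a ring methylene, the formal positive charge is drawn on C5, and the ring's double bond is drawn between C2 and C7, with the phenyl ring still on C7.

Gas phase, electronic energies, barriers from the reactant at its lowest located minimum; the geometries come from B3LYP-D3(BJ)/def2-SVP.

At M06-2X/def2-TZVP this step's barrier is 8.8 kcal/mol, at ωB97M-V/def2-TZVP 8.1 kcal/mol: a move by -0.7 kcal/mol.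

Eight of ten of the 188 steps of its class computed alike show a move between -1.7 kcal/mol and -0.8 kcal/mol, with a median of -1.2 kcal/mol: this step lies over the upper end of that span.

What to allow for on a next step of this class computed alike: 0.5 kcal/mol around the barrier at M06-2X/def2-TZVP with the class's median added, as in eight of ten or more of these steps.

On this step itself 8.8 kcal/mol with the median added gives 7.6 kcal/mol, 0.5 kcal/mol from the 8.1 kcal/mol at ωB97M-V/def2-TZVP: within that allowance; the allowance is the longer of the span's two sides, so a step beyond the span's nearer end can still lie within the allowance; without the median added the miss is 0.7 kcal/mol; this step is one of the 188 steps counted.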